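Groups, read off the drawing: `[CH:1]#[N+:5][CH2-:9].C[C:3](C1CC1)=[CH2:7]>>C[C@@:3]1(C2CC2)[CH2:9][N:5]=[CH:1][CH2:7]1`. C3 carries a methyl group and a cyclopropyl group, and its alkene partner C7 is a bare methylene end with two hydrogens. On the other molecule, C1 bears one hydrogen and is otherwise bound only to N5. C9 is a methylene end with two hydrogens and the formal negative charge. N5 stands between them with the formal positive charge and bears no group of its own. So the only substituents on any of these atoms are the two on C3; C1, C7 and C9 carry hydrogens alone.

As drawn, from left to right, this step is a 1,3-dipolar cycloaddition of a nitrile ylide to an alkene.

Now the bookkeeping, for later me. The nitrile ylide `[CH:1]#[N+:5][CH2-:9]` brings the chain C1, N5, C9. The alkene `C[C:3](C1CC1)=[CH2:7]` brings C3 and C7. Two bonds form. C1-C7 joins the hydrogen-bearing end of the ylide to the methylene end of the alkene. C9-C3 joins the methylene end of the ylide to the substituted alkene carbon. C7-C3 drops to a single bond. Nothing breaks as drawn. Between N5 and C9 the drawing shows a single bond on both sides.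

Then the product, `C[C@:3]1(C2CC2)[CH2:7][CH:1]=[N:5][CH2:9]1`. Its formal charges are gone. N5 is a neutral nitrogen with a double bond to C1, and C1 still holds its one hydrogen. C7 and C9 are methylene carbons, each still with two hydrogens. C3 now has four different substituents: the methyl group, the cyclopropyl group, C7 and C9. It is a stereocentre, and the product is drawn as one enantiomer. Walking round the new ring gives C3, C9, N5, C1, C7 and back to C3. The product holds a five-membered ring, and the cyclopropyl group stays an intact three-membered ring attached through one bond. The orientation as drawn puts N5 two bonds from C3 by way of C9, and two bonds from C7 by way of C1. The methyl and cyclopropyl groups thus end up on the ring carbon bonded to C9.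

Counted from the complex of the two partners, the energies are electronic, at B3LYP-D3(BJ)/def2-SVP in the gas phase; how far a bond has come is measured by the share made of its change in Wiberg bond order from end to end of the path. 11.7 kcal/mol is the barrier, -63.6 kcal/mol the reaction energy. At the saddle point C1-C7 measures 2.39 Å (bond order 0.27) and C9-C3 measures 2.47 Å (bond order 0.24). At the saddle point the two forming bonds have come 25% of their way on the mean; its class, 166 steps computed alike, has a median of 23%, with eight of ten from 17% to 27%: this step lies inside that span. Up to a reaction energy of -61.9 kcal/mol, their median, these steps make up the more downhill half, with saddle points at a median of 22%; the other half at 24%: in this class the bonds have come less far at the saddle points of the more downhill steps; this step is of the more downhill half. Beside two other classes computed alike, from the most downhill on, each with its median reaction energy and the median of how far the bonds have come at its saddle points: this step's own class, 166 steps: -61.9 kcal/mol, 23%; 66 steps of the kind a transfer of two hydrogens from formic acid to a carbonyl group, drawn as one step: -17.7 kcal/mol, 42%; 508 steps of the kind a [1,5]-sigmatropic hydrogen shift: -3.4 kcal/mol, 49%. For steps of this kind the more reliable ωB97M-V/def2-TZVP puts the reaction energy about 8 kcal/mol lower than B3LYP-D3(BJ)/def2-SVP does, which would make it about -72 kcal/mol for this step. At ωB97M-V/def2-TZVP the median reaction energy for this step's class would be about -70 kcal/mol in place of -61.9 kcal/mol.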